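`C=CC[N+:5](=[CH2:7])[O-:1].COC(=O)[CH:9]=[CH2:2]>>C=CC[N:5]1[CH2:7][CH2:2][C@H:9](C(=O)OC)[O:1]1`

`C=CC[N+:5](=[CH2:7])[O-:1].C1CC1[CH:9]=[CH2:2]>>C=CC[N:5]1[CH2:7][CH2:2][C@@H:9](C2CC2)[O:1]1`

The two reactions shown share their class: either one, taken from left to right as drawn, is a 1,3-dipolar cycloaddition of a nitrone to an alkene.

Both reactions have the same molecule on the left-hand side, the nitrone `C=CC[N+:5](=[CH2:7])[O-:1]`, drawn with a positive formal charge on N5, a negative formal charge on O1 and a double bond C7-N5. Its partner on that side is an alkene whose methylene carbon C2 is doubly bonded to C9: `[CH2:2]=[CH:9]C(=O)OC` in the methoxycarbonyl member, `[CH2:2]=[CH:9]C1CC1` in the cyclopropyl member. The right-hand side of each reaction holds one molecule, `C=CC[N:5]1[CH2:7][CH2:2][C@H:9](C(=O)OC)[O:1]1` in the methoxycarbonyl member and `C=CC[N:5]1[CH2:7][CH2:2][C@@H:9](C2CC2)[O:1]1` in the cyclopropyl member. This molecule has two bonds that the left-hand side lacks, C7-C2 and O1-C9, and these close a five-membered ring of O1, N5, C7, C2 and C9. The double bonds C7-N5 and C2-C9 each drop to a single bond, and the formal charges on N5 and O1 are gone. The one group changed from one member to the other is the group on C9, methoxycarbonyl in one and cyclopropyl in the other. On both sides it is attached directly to C9, an atom whose bonds change: an alkene carbon on the left-hand side, a ring carbon between O1 and C2 on the right-hand side.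

The structures of reactants and products were optimised once, at B3LYP-D3(BJ)/def2-SVP, and their harmonic frequencies come from that level too; a reaction energy is, for both members, the difference between the separate, relaxed molecules of the two sides, left-hand side subtracted from right-hand side; what is compared throughout is the reaction energy at B3LYP-D3(BJ)/def2-SVP in the gas phase; two reaction energies within 1.0 kcal/mol of each other are too close to call; otherwise the more negative one is named as the lower; a molecule's zero-point-corrected energy takes in, beside the electronic energy, the energy that its harmonic vibrations keep at absolute zero. In electronic energy, -30.6 kcal/mol is computed as the reaction energy of the methoxycarbonyl member, -31.9 kcal/mol as that of the cyclopropyl member; the difference comes to 1.3 kcal/mol, and the lower value belongs to the cyclopropyl member. In the zero-point-corrected energy the methoxycarbonyl member shows a reaction energy of -26.3 kcal/mol, the cyclopropyl member one of -27.6 kcal/mol: the cyclopropyl member is lower in reaction energy by 1.3 kcal/mol. The difference, the cyclopropyl member's reaction energy less the methoxycarbonyl member's, is itself a reaction energy: that of a formal exchange, the cyclopropyl member's reaction run forwards and the methoxycarbonyl member's run backwards. On going from electronic energy to the zero-point-corrected energy the reaction energy of the methoxycarbonyl member shifts by +4.3 kcal/mol, the one of the cyclopropyl member by +4.3 kcal/mol: the difference stays at -1.3 kcal/mol, the same to the tenth. For 286 pairs from 353 reactions of the class, by size, reaction energies shift by 4.3 kcal/mol in the median and differences change by 0.2 kcal/mol; eight in ten differences change by no more than 0.5 kcal/mol; a lower member can be named in electronic energy in 195 pairs: in the zero-point-corrected energy the same member is lower in 190, the other in none, and the call is too close in 5; this pair was itself counted. For a pair of the class that was not counted, take the difference as it stands in electronic energy and use that value in the zero-point-corrected energy: eight pairs out of ten stay within 0.5 kcal/mol; the ranking is kept in 190 of 195 ranked pairs; the 0.2 kcal/mol of a difference compares with 4.3 kcal/mol for a reaction energy on its own: at least double; whether the harmonic treatment is right in itself, these counts do not say. The rule holds exactly here: the difference is the same to the tenth at both settings; the ranking is the same both times: the cyclopropyl member lies lower in electronic energy and in the zero-point-corrected energy.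

How often such an estimate holds was counted on some computed cases of the class; for further cases it may hold less often.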